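`[N:7]1([CH2:3][CH2:5][CH:1]([CH2:2][CH2:6]1)[c:9]1n(C2CC2)c(nn1)CN(C)C)[C:4](=[O:8])CN`

On both sides of the step the aminoacetyl group sits on N7, the triazole sits on C1 through C9, and that triazole keeps its cyclopropyl ring and its dimethylaminomethyl arm. Here is the molecule: `[N:7]1([CH2:3][CH2:5][CH:1]([CH2:2][CH2:6]1)[c:9]1n(C2CC2)c(nn1)CN(C)C)[C:4](=[O:8])CN`. Reading the moving part off the drawing gives the ring path C2-C6-N7-C3-C5-C1, closed by the bond from C1 back to C2. No bond forms or breaks: this is a piperidine ring leaving its chair. Two sites deserve attention: N7, which carries the acyl carbon C4 with its oxygen O8, and C1, which carries the triazole. The energies and structures rest on OrbMol v2, a neural network potential.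

The forecaster started from the familiar cost of taking a saturated ring out of its chair, through a half-chair-like crest with several eclipsed bonds and on to a flexible twist form that kept some torsional strain. N7 stood out: as an amide nitrogen conjugated with C4 and O8, it was almost planar, and the forecaster reasoned that this pre-distorted the chair and removed a torsional penalty, putting the barrier and the end energy a little below those of the plain carbocycle. The amide plane still had to stay conjugated, and the forecaster saw the strain between the acyl group and C6 and C3 changing little along the way. The triazole on C1 was judged comfortable at the start, then pushed toward an isoclinal position in the twist form, where the cyclopropyl and the ring hydrogens near C1 were pressed together. That crowding was taken to cancel the amide relief at the end point. The aminomethyl and dimethylamino arms seemed too distant to offer much stabilisation through hydrogen bonding.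

Now the calculation. From the chair the ring goes over to a boat-like form. The chair is the one in which C9 on C1 is equatorial. Counting starts at the starting minimum, with gas-phase electronic energy. Going up from the chair, the step crosses a barrier of 8.2 kcal/mol. One starting conformer lies behind the barrier. On the barrier the forecaster gave 10.0 kcal/mol, which is 1.8 kcal/mol too high. The step ends 4.3 kcal/mol above its start. On end minus start the forecaster offered 5.0 kcal/mol, which is 0.7 kcal/mol too high. The boat-like form then sits behind a return barrier of 3.9 kcal/mol. The potential mimics ωB97M-V in def2-TZVPD. The total of the bond angles around N7 reads 360° at the saddle, against about 355° in the chair and about 360° in the boat-like form. The tilt about N7-C4, counted from flat, is about 0° at the saddle. In the chair the ring's puckering amplitude is 0.57 Å, at the saddle point 0.60 Å, in the boat-like form 0.74 Å. The inverted chair lies beyond this step and was left out.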